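In `F/C=C/[CH:6]=[CH:8]\[CH:1]=[C:4](\C(F)(F)F)[CH3:3]>>F/C=C/[CH2:6]/[CH:8]=[CH:1]\[C:4](C(F)(F)F)=[CH2:3]`, H3-C6 has to be made and H3-C3 has to be broken: how does that happen, and how high is the barrier?

The step drawn here, read from left to right, is a [1,5]-sigmatropic hydrogen shift.

Take the reactant along its chain of seven carbons. At one end stands a carbon bearing fluorine, double-bonded to a neighbouring carbon, and that neighbour is joined to C6. C6 carries one hydrogen and is double-bonded to C8. C8 carries one hydrogen and is singly bonded to C1. C1 also carries one hydrogen and is double-bonded to C4. C4 carries no hydrogen: it holds the trifluoromethyl group and C3. C3 is a methyl carbon, and H3 is one of its three hydrogens. The reactant is an open-chain triene, with three carbon-carbon double bonds alternating with single bonds.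

H3 passes from C3 to C6, and C4, C1 and C8 lie between these two carbons. H3-C3 breaks and H3-C6 forms. In the same step, C3-C4 rises to a double bond, C4-C1 drops to a single bond, C1-C8 rises to a double bond, and C8-C6 drops to a single bond.

Among the five reacting carbons, C4 is the one with a group other than hydrogen at the chain's interior, the trifluoromethyl group. C6 bears the alkenyl arm, and the fluorine sits on the carbon two bonds from C6. That fluorine-bearing double bond is drawn the same on both sides.

The product has no ring. C6 now bears two hydrogens, the former H3 among them, C3 is a methylene end double-bonded to C4, and C1 is double-bonded to C8.

In this class one molecule passes through the saddle point; level, geometries and harmonic frequencies: B3LYP-D3(BJ)/def2-SVP, gas phase; both barriers count from the reactant at its lowest located minimum. Zero-point energy is what a molecule's vibrations keep at absolute zero; a barrier takes in its change from starting point to saddle point. The barrier goes from 44.2 kcal/mol in electronic energy to 41.0 kcal/mol with zero-point energy: by -3.2 kcal/mol. 610 reactions counted for the class: a median correction of -3.0 kcal/mol, four in five between -3.5 kcal/mol and -2.4 kcal/mol. Among these reactions a correction of -3.0 kcal/mol brought the electronic barrier to the one with zero-point energy, within a margin of 0.6 kcal/mol, in at least four cases in five. Here: 44.2 kcal/mol less 3.0 kcal/mol leaves 41.2 kcal/mol, against 41.0 kcal/mol computed: 0.2 kcal/mol apart, inside the margin.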